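`C[C:7]1=[CH:9][C@H:6]2[C:1](=O)[O:8][C@:3]1(C(F)(F)F)[CH:2]=[CH:11]2>>O=[C:1]=[O:8].C[c:7]1[c:3](C(F)(F)F)[cH:2][cH:11][cH:6][cH:9]1`

`CO[C@:3]12[CH:2]=[CH:11][C@H:6]([C:1](=O)[O:8]1)[CH:9]=[C:7]2C>>CO[c:3]1[cH:2][cH:11][cH:6][cH:9][c:7]1C.O=[C:1]=[O:8]`

Taken from left to right as drawn, each of the two reactions is a retro-Diels-Alder loss of carbon dioxide from the bicyclic adduct of a 2-pyrone and an alkyne.

Both the trifluoromethyl member and the methoxy member start from one bicyclic skeleton: bridgehead carbons C3 and C6 are linked by three two-atom bridges, namely C2 and C11, double-bonded; C7 and C9, double-bonded, with a methyl group on C7; and O8 and the carbonyl carbon C1. Each right-hand side holds two molecules: carbon dioxide, from C1, O8 and the carbonyl oxygen, and a benzene ring, from C3, C2, C11, C6, C9 and C7. Gone on the right-hand side are C6-C1 and C3-O8. O8-C1 rises to a double bond. C6-C11, C6-C9, C2-C3 and C3-C7 gain double-bond character, and C11-C2 and C9-C7, drawn double on the left-hand side, stand as benzene ring bonds on the right-hand side. The one group that changes is the one on C3: trifluoromethyl in the trifluoromethyl member, methoxy in the methoxy member. On the left-hand side it sits directly on C3, an atom whose bond to O8 breaks. On the right-hand side it sits on the ring carbon C3, beside C7 with its methyl group.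

At neither level is a structure relaxed again: reactants and products stand as optimised at B3LYP-D3(BJ)/def2-SVP; for both members the reaction energy is taken between the separate, relaxed molecules of the two sides, right-hand side less left-hand side; which member has the lower, that is the more negative, reaction energy is said only for differences above 1.0 kcal/mol; the four reaction energies are electronic energies, computed for the gas phase.

At B3LYP-D3(BJ)/def2-SVP the reaction energy of the trifluoromethyl member is -49.1 kcal/mol and that of the methoxy member -45.3 kcal/mol; the two differ by 3.8 kcal/mol, with the trifluoromethyl member the lower.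

The reaction energies at ωB97M-V/def2-TZVP are -44.6 kcal/mol (the trifluoromethyl member) and -40.3 kcal/mol (the methoxy member): a difference of 4.3 kcal/mol, and the trifluoromethyl member lies lower.

On paper, the methoxy member's reaction forwards and the trifluoromethyl member's backwards add up to an exchange, whose energy is the methoxy member's reaction energy less the trifluoromethyl member's.

On going from B3LYP-D3(BJ)/def2-SVP to ωB97M-V/def2-TZVP the reaction energy of the trifluoromethyl member shifts by +4.5 kcal/mol, the one of the methoxy member by +5.0 kcal/mol; that takes the difference from +3.8 kcal/mol to +4.3 kcal/mol: a change of 0.5 kcal/mol.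

In this class, where 329 pairs of 247 reactions are counted, signs aside, the median is 3.7 kcal/mol for a reaction energy's shift and 0.3 kcal/mol for a difference's change, and 0.6 kcal/mol bounds the change in eight pairs out of ten; ranking is possible at B3LYP-D3(BJ)/def2-SVP for 250 pairs: at ωB97M-V/def2-TZVP the ranking comes out the same in 230, opposite in none, too close to call in 20; this pair is one of the pairs counted for the class.

On a further pair from this class, no correction is applied: the difference at B3LYP-D3(BJ)/def2-SVP is taken over at ωB97M-V/def2-TZVP, and eight times out of ten that misses by 0.6 kcal/mol or less; in 230 of the 250 ranked pairs the lower member stays the same; single reaction energies are shifted at least twice as much, 3.7 kcal/mol against 0.3 kcal/mol in the median; what is measured is the change of level, not the error of either level.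

Carried over unchanged, this pair's difference would be off by 0.5 kcal/mol, within the 0.6 kcal/mol allowed; the trifluoromethyl member stays the lower member, at B3LYP-D3(BJ)/def2-SVP and at ωB97M-V/def2-TZVP.

How often such an estimate holds was counted on some computed cases of the class; for further cases it may hold less often.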